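Which bonds have to be made and broken in `C=C(C)[C:8](O)=[O:7].[H][H]>>C=C(C)[CH:8](O)[OH:7]`? C8-Ha and O7-Hb form, Hb-Ha breaks, and C8-O7 drops to a single bond. Steps of two public data sets, computed anew, with the same pattern of forming, breaking and order-changing bonds between the same elements make up its class.

What are you looking at on the left of the arrow? There are two molecules: `C=C(C)[C:8](=[O:7])O`, a carboxylic acid, and `[H][H]`, dihydrogen. Take the acid first. What does C8 carry? It is the carboxyl carbon, and it has three neighbours. O7 is the carbonyl oxygen, joined to C8 by a double bond. Beside it stands a hydroxyl group, which has no label and is drawn unchanged on both sides of the arrow. The third neighbour is an alkene carbon, which bears a methyl group and is joined by a double bond to a methylene end. That carbon-carbon double bond also stands on both sides of the arrow, as drawn. And the other molecule? It is two atoms, Hb and Ha, held by one single bond, and each has no other neighbour. Are there any formal charges to keep track of? There are none on either side. Does anything leave? Nothing does: every atom of the two reactants ends up in the one product.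

At the saddle point the reacting atoms form a ring of four atoms: C8, O7, Hb and Ha. What stands on the right of the arrow? It is `C=C(C)[CH:8](O)[OH:7]`, a geminal diol. C8 now bears Ha and two hydroxyl groups, and O7 bears Hb in the new one.

The geometries come from B3LYP-D3(BJ)/def2-SVP; the barriers, electronic energies in the gas phase, count from the separated molecules. The barrier of this step: 77.3 kcal/mol at B3LYP/def2-SVP; 74.9 kcal/mol at B3LYP-D3(BJ)/def2-SVP; the move, -2.4 kcal/mol. Eight of ten of the 44 steps of its class computed alike show a move between -2.7 kcal/mol and -1.7 kcal/mol, with a median of -2.2 kcal/mol: this step lies inside that span. A next step of this class computed alike: its barrier at B3LYP/def2-SVP plus the class's median, give or take 0.5 kcal/mol, is what to expect at B3LYP-D3(BJ)/def2-SVP: it held in eight of ten or more of these steps. On this step itself 77.3 kcal/mol with the median added gives 75.1 kcal/mol, 0.2 kcal/mol from the 74.9 kcal/mol at B3LYP-D3(BJ)/def2-SVP: within that allowance; taken as it is, the barrier at B3LYP/def2-SVP misses that at B3LYP-D3(BJ)/def2-SVP by 2.4 kcal/mol; this step is itself among the 44 steps counted.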